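`C[N-:5][N+:1]#[C:3]C(F)(F)F.NC(=O)[CH:6]=[CH2:7]`

The bonds of this step change in a ring of five reacting atoms at the transition state, N5, N1, C3, C7 and C6, and the reaction as drawn is `C[N-:5][N+:1]#[C:3]C(F)(F)F.NC(=O)[CH:6]=[CH2:7]>>C[N:5]1[N:1]=[C:3](C(F)(F)F)[CH2:7][C@@H:6]1C(N)=O`. The reactant `C[N-:5][N+:1]#[C:3]C(F)(F)F` holds a chain of three atoms: N5 bears the methyl group and a formal negative charge, N1 bears a formal positive charge, and C3, joined to N1 by a triple bond, carries the trifluoromethyl group. The other reactant, `[CH2:7]=[CH:6]C(N)=O`, holds a carbon-carbon double bond between C7, a methylene end, and C6, which bears one hydrogen and the carboxamide group. Each end of the chain has to bond to one alkene carbon, and two pairings are open on the drawn structures. The product `C[N:5]1[N:1]=[C:3](C(F)(F)F)[CH2:7][C@@H:6]1C(N)=O` shows which pairing this step takes: C3 meets the methylene carbon C7, and N5 meets C6, the carbon with the carboxamide group. The product has a five-membered ring running N5, N1, C3, C7, C6 and back to N5. In that ring C3-N1 is drawn as a double bond and C7-C6 as a single bond, while N5-N1 is drawn single, as it is in the reactant. The formal charges on N5 and N1 are gone from the drawing, and the product is neutral as drawn. N5 keeps its methyl group, C3 keeps the trifluoromethyl group, and C6 keeps the carboxamide group and its hydrogen, now as a stereocentre drawn in one configuration. At the transition state of the step, the carbonyl group of the carboxamide is s-trans to the reacting C7-C6 double bond. How high is the barrier to this ring closure?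

Each number in a solvent rests on single points at the gas-phase geometries, in electronic energy at B3LYP-D3(BJ)/def2-SVP, and is set against the gas phase; the barrier is counted from the complex of the two partners; up to 0.5 kcal/mol counts as about the same. For this step the calculation gives a barrier of 7.3 kcal/mol in the gas phase. With the conductor-like model, acetonitrile lowers the barrier by 0.5 kcal/mol; toluene lowers it by 0.3 kcal/mol: both count as about the same as in the gas phase. With SMD, acetonitrile lowers the barrier by 0.5 kcal/mol; toluene lowers it by 0.4 kcal/mol: both count as about the same as in the gas phase. The conductor-like model and SMD lie within 0.5 kcal/mol of each other in the barrier, for each solvent. The charges are IAO charges. The labelled atoms are the nitrogens N5 and N1 and the carbon C3 of the chain and the two alkene carbons C6 and C7; at them C3-C7 and N5-C6 form, C3-N1 drops to a double bond and C7-C6 drops to a single bond. Signs aside, the labelled atoms bear 0.15 e less charge at the transition state than at the reactant end of the path. Take 100 steps computed alike whose labelled atoms bear over 0.10 e less charge, signs aside, at the transition state: acetonitrile in the conductor-like model lowers the barrier in 31 of them, leaves it about the same in 36 and raises it in 33; this step is among the 36 with about the same barrier; in SMD acetonitrile leaves this step's barrier about the same.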